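The bonds to be made and broken are named by the atom labels of the reaction as drawn: `CC[N+:4](=[CH2:2])[O-:1].O=C(C(F)(F)F)[CH:5]=[CH2:9]>>CC[N:4]1[CH2:2][C@@H:5](C(=O)C(F)(F)F)[CH2:9][O:1]1`. As drawn, from left to right, this step is a 1,3-dipolar cycloaddition of a nitrone to an alkene. Two bonds have to be made, C2-C5 and O1-C9. None is broken outright in the drawn structures, and two double bonds are given up: C2-N4 drops to a single bond, and C5-C9 drops to a single bond. The nitrone `[CH2:2]=[N+:4]([O-:1])CC` carries formal charges on two neighbouring atoms, a positive charge on N4 and a negative charge on O1. Besides O1, N4 bears an ethyl group and the double bond to C2, a methylene carbon with two hydrogens. N4 and O1 are joined by a single bond as drawn on both sides of the arrow. The alkene `[CH2:9]=[CH:5]C(=O)C(F)(F)F` is a ketone. Its carbon C5 bears one hydrogen and the carbonyl carbon, and that carbonyl carbon bears a trifluoromethyl group. Its other alkene carbon, C9, is a terminal methylene. The new bonds pair the ends of the two molecules in one particular way: C2 of the nitrone meets C5, the alkene carbon that bears the ketone group, and O1 meets the terminal C9. The carbonyl group, the trifluoromethyl group and the ethyl group lie outside the bonds that change. New in the product is a neutral, saturated five-membered ring of N4, C2, C5, C9 and O1. N4 bears the ethyl group there and has lost its formal charge, O1 has lost its own and is now bonded to C9, and C5 is a stereocentre bearing the trifluoroacetyl group and one hydrogen. Geometries from B3LYP-D3(BJ)/def2-SVP; on them electronic energies in the gas phase, barriers from the complex of the two partners. The two molecules first bind to a complex that lies 7.8 kcal/mol below them at M06-2X/def2-TZVP; the saddle point lies above that complex and 1.4 kcal/mol below the separated molecules: hence the barriers here count from the complex. At M06-2X/def2-TZVP this step's barrier is 6.4 kcal/mol, at ωB97M-V/def2-TZVP 6.8 kcal/mol: a move by +0.4 kcal/mol. The class's own record, 386 steps computed alike: a median move of -0.7 kcal/mol, eight of ten from -1.1 kcal/mol to -0.1 kcal/mol: this step lies over the upper end of that span. A next step of this class computed alike: its barrier at M06-2X/def2-TZVP plus the class's median, give or take 0.6 kcal/mol, is what to expect at ωB97M-V/def2-TZVP: it held in eight of ten or more of these steps. This step's own sum, 5.7 kcal/mol, misses its barrier at ωB97M-V/def2-TZVP by 1.1 kcal/mol: more than the allowance; with nothing added the two barriers lie 0.4 kcal/mol apart; this step is itself among the 386 steps counted.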